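`C/[N:4]=[N+:8](\C)[N-:5]C.FC(F)[C:3]#[CH:7]>>C[N:4]1[N:8](C)[N:5](C)[C:3](C(F)F)=[CH:7]1`

`C/[N:4]=[N+:8](\C)[N-:5]C.FC(F)(F)[C:3]#[CH:7]>>C[N:4]1[N:8](C)[N:5](C)[C:3](C(F)(F)F)=[CH:7]1`

The two reactions shown share their class: either one, taken from left to right as drawn, is a 1,3-dipolar cycloaddition of an azimine to an alkyne.

One change separates the two drawings: on C3 the difluoromethyl member carries a difluoromethyl group and the trifluoromethyl member a trifluoromethyl group, a hydrogen of the one being a fluorine in the other. Left-hand side, both members: two separate molecules. The azimine is an open chain of N4, N8 and N5 with a methyl group on each nitrogen, a double bond between N4 and N8, a formal plus charge on N8 and a formal minus charge on N5. Its partner is a terminal alkyne, with hydrogen on C7 and the fluorinated group on C3. Right-hand side: one molecule, a five-membered ring running N4, N8, N5, C3, C7, with the formal charges gone. Two new bonds are there that the left-hand side lacks: N4-C7 forms and N5-C3 forms. No link between two atoms is lost outright. N4-N8 drops to a single bond, and C7-C3, triple on the left, is double on the right. The changed group stands directly on C3, an atom whose bonds change: an alkyne carbon on the left-hand side, a ring carbon bonded to N5 on the right-hand side.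

Structures are not part of the comparison: reactants and products are those optimised at B3LYP-D3(BJ)/def2-SVP for both levels; the four reaction energies are electronic energies, computed for the gas phase; which member has the lower, that is the more negative, reaction energy is said only for differences above 1.0 kcal/mol; both reaction energies are defined alike: the difference between the separate, relaxed molecules of the two sides, with the left-hand side subtracted. The reaction energies at B3LYP/def2-SVP are -52.9 kcal/mol (the difluoromethyl member) and -54.3 kcal/mol (the trifluoromethyl member): the trifluoromethyl member is lower in reaction energy by 1.4 kcal/mol. At B3LYP-D3(BJ)/def2-SVP the difluoromethyl member shows a reaction energy of -59.8 kcal/mol, the trifluoromethyl member one of -61.2 kcal/mol; the difference comes to 1.4 kcal/mol, and the lower value belongs to the trifluoromethyl member. The difference, the trifluoromethyl member's reaction energy less the difluoromethyl member's, is what a formal exchange would cost or give: the trifluoromethyl member's reaction forwards together with the difluoromethyl member's backwards. The shifts from B3LYP/def2-SVP to B3LYP-D3(BJ)/def2-SVP are -6.9 kcal/mol (the difluoromethyl member) and -6.9 kcal/mol (the trifluoromethyl member); the difference is -1.4 kcal/mol both times: unchanged to the tenth. For 570 pairs from 377 reactions of the class, the median shift of a reaction energy is 8.0 kcal/mol in size, the median change of a difference 0.4 kcal/mol; eight in ten differences change by 0.9 kcal/mol or less; 460 pairs can be ranked at B3LYP/def2-SVP, and at B3LYP-D3(BJ)/def2-SVP the ranking is unchanged in 424, reversed in none and lost, as too close, in 36; that count includes this pair. On a further pair from this class, take the difference at B3LYP-D3(BJ)/def2-SVP to be its value at B3LYP/def2-SVP: within 0.9 kcal/mol of that value eight times out of ten; the ranking is kept in 424 of 460 ranked pairs; the 0.4 kcal/mol of a difference compares with 8.0 kcal/mol for a reaction energy on its own: at least double; the 0.9 kcal/mol reflects how the differences scatter, not how accurate either level is. In this pair the difference is the same to the tenth at both settings, within the rule's 0.9 kcal/mol; and the trifluoromethyl member keeps the lower reaction energy from B3LYP/def2-SVP to B3LYP-D3(BJ)/def2-SVP.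

How often such an estimate holds was counted on some computed cases of the class; for further cases it may hold less often.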